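`O=C1CC[N+:8](=[CH2:7])[N-:1]1.CN(C)C(=O)[CH:2]=[CH2:3]>>CN(C)C(=O)[C@@H:2]1[CH2:7][N:8]2CCC(=O)[N:1]2[CH2:3]1`

`O=C1CC[N+:8](=[CH2:7])[N-:1]1.CCC[CH:2]=[CH2:3]>>CCC[C@@H:2]1[CH2:7][N:8]2CCC(=O)[N:1]2[CH2:3]1`

The two reactions drawn here belong to one class: read from left to right, each is a 1,3-dipolar cycloaddition of an azomethine imine to an alkene.

One change separates the two drawings: the group on C2 of the alkene. The dimethylcarbamoyl member has a carbonyl carbon on C2, and that carbon also carries a nitrogen with two methyl groups. The propyl member has an unbranched three-carbon chain on C2. C2 is itself a reacting atom: the varied group sits directly on an atom that gains a bond. C3, the other alkene carbon, is a bare methylene end.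

The partner in both reactions is one azomethine imine: a five-membered ring of N1, N8, two methylene carbons and a carbonyl carbon, with that carbonyl carbon bonded to N1. N8 carries the positive charge and the exocyclic methylene C7; N1 carries the negative charge.

Two bonds form: C7-C2 and N1-C3. C7-N8 drops to a single bond, C2-C3 drops to a single bond, and no bond breaks. Each product is neutral and bicyclic: a new five-membered ring of C2, C7, N8, N1 and C3 shares both nitrogens with the original ring. C2 is a stereocentre as drawn and holds the varied group.

No structure is optimised anew for the other kind of energy: geometries and harmonic frequencies are those of B3LYP-D3(BJ)/def2-SVP; for either member a barrier is the height above the separated molecules; at 1.0 kcal/mol or less a gap counts as too close to call; the level B3LYP-D3(BJ)/def2-SVP and the gas phase apply to every barrier here; zero-point-corrected means that the zero-point energy of the harmonic vibrations is added to the electronic energy. The members are compared by their exo transition states, and the endo ones are left out.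

In electronic energy the calculation gives 3.5 kcal/mol for the dimethylcarbamoyl member and 6.7 kcal/mol for the propyl member; between the two lies a gap of 3.2 kcal/mol, the dimethylcarbamoyl member being the lower.

For the dimethylcarbamoyl member the barrier in the zero-point-corrected energy is 5.7 kcal/mol, for the propyl member it is 8.3 kcal/mol; the gap is 2.6 kcal/mol, and the lower barrier is the dimethylcarbamoyl member's.

Between electronic energy and the zero-point-corrected energy the two barriers move by +2.2 kcal/mol (the dimethylcarbamoyl member) and +1.6 kcal/mol (the propyl member); the gap, the propyl member's barrier less the dimethylcarbamoyl member's, goes from +3.2 kcal/mol to +2.6 kcal/mol: a move of 0.6 kcal/mol.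

With 66 pairs of 96 reactions of this class counted, barriers move by 1.6 kcal/mol in the median, gaps by 0.2 kcal/mol, each taken without its sign; in eight of ten pairs the gap moves by 0.4 kcal/mol at most; 42 of the pairs have a gap that is called in electronic energy: in the zero-point-corrected energy the order is kept in 42 of these, turned round in none and too close to call in none; the count takes in this pair too.

With a further pair of the class in view, take the gap in electronic energy as the estimate of the gap in the zero-point-corrected energy, usually to within 0.4 kcal/mol; the barriers themselves move at least twice as far: 1.6 kcal/mol in the median against 0.2 kcal/mol; these numbers are on the change of the kind of energy alone, not on how true the harmonic treatment is.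

Worked on this pair: a move of 0.6 kcal/mol, beyond the allowance of 0.4 kcal/mol; the order of the two holds, with the dimethylcarbamoyl member the lower in electronic energy as in the zero-point-corrected energy.

How often such an estimate holds was counted on some computed cases of the class; for further cases it may hold less often.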